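Which bonds have to be made and broken in `COC(=O)[CH-:3][S@@+:8](C)[CH2:6][C:2](c1ncco1)=[CH2:7]>>COC(=O)[C@H:3]([CH2:7][C:2](c1ncco1)=[CH2:6])[S:8]C`? C7-C3 forms and C6-S8 breaks. C7-C2 drops to a single bond, and C2-C6 rises to a double bond. In the reactant, C3 carries the negative charge and the ester group and is bonded to S8, which carries the positive charge and a methyl group. C2 bears the five-membered ring with its nitrogen and oxygen, and that ring stands as drawn on both sides.

The step drawn here, read from left to right, is a [2,3]-sigmatropic rearrangement of an allylic sulfonium or ammonium ylide.

What has to be known next is how much a barrier for this step depends on the level that reports it. The structures of the saddle point and of the minima on both sides were optimised at B3LYP-D3(BJ)/def2-SVP, and each other level here is a single point on those structures. The level is B3LYP-D3(BJ)/def2-SVP in the gas phase, the energies are given in electronic energy and a barrier is counted from the reactant at its lowest located minimum, unless something else is named. Which way does each other level shift the barrier, and by how much? How high does the barrier then stand at each level, and what reaction energy goes with it?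

Start by keeping the functional and asking for another basis set: what does that do? With B3LYP-D3(BJ)/def2-SVP as the reference, B3LYP-D3(BJ)/def2-TZVP//B3LYP-D3(BJ)/def2-SVP gives a barrier, counted from the reactant at its lowest located minimum, that is 2.6 kcal/mol higher, in electronic energy in the gas phase. Now the basis set stays and the functional is exchanged, in two cases. What does the first exchange do? With B3LYP-D3(BJ)/def2-SVP as the reference, PBE0-D3(BJ)/def2-SVP//B3LYP-D3(BJ)/def2-SVP gives a barrier, counted from the reactant at its lowest located minimum, that is 2.1 kcal/mol higher, in electronic energy in the gas phase. And the second? With B3LYP-D3(BJ)/def2-SVP as the reference, ωB97X-D/def2-SVP//B3LYP-D3(BJ)/def2-SVP gives a barrier, counted from the reactant at its lowest located minimum, that is 4.6 kcal/mol higher, in electronic energy in the gas phase. One level remains, and it differs from the reference in functional and in basis set alike. What does that one do? With B3LYP-D3(BJ)/def2-SVP as the reference, M06-2X/6-31G(d)//B3LYP-D3(BJ)/def2-SVP gives a barrier, counted from the reactant at its lowest located minimum, that is 3.1 kcal/mol higher, in electronic energy in the gas phase.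

Those were differences, and a sceptic still wants the barriers themselves, level by level. In the calculation, the reference level has a barrier that comes to 4.2 kcal/mol above the reactant at its lowest located minimum, in electronic energy at B3LYP-D3(BJ)/def2-SVP in the gas phase. With the other basis set comes a barrier that comes to 6.8 kcal/mol above the reactant at its lowest located minimum, in electronic energy at B3LYP-D3(BJ)/def2-TZVP//B3LYP-D3(BJ)/def2-SVP in the gas phase. The first exchange of functional brings a barrier that comes to 6.3 kcal/mol above the reactant at its lowest located minimum, in electronic energy at PBE0-D3(BJ)/def2-SVP//B3LYP-D3(BJ)/def2-SVP in the gas phase. The second exchange brings a barrier that comes to 8.8 kcal/mol above the reactant at its lowest located minimum, in electronic energy at ωB97X-D/def2-SVP//B3LYP-D3(BJ)/def2-SVP in the gas phase. The remaining level has a barrier that comes to 7.3 kcal/mol above the reactant at its lowest located minimum, in electronic energy at M06-2X/6-31G(d)//B3LYP-D3(BJ)/def2-SVP in the gas phase.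

And the far end of the path? A barrier leaves the product out of account, so that number is needed too. The reference level gives a reaction energy of -37.8 kcal/mol between the reactant and the product, each at its lowest located minimum, in electronic energy at B3LYP-D3(BJ)/def2-SVP in the gas phase. The other basis set comes next, with a reaction energy of -32.9 kcal/mol between the reactant and the product, each at its lowest located minimum, in electronic energy at B3LYP-D3(BJ)/def2-TZVP//B3LYP-D3(BJ)/def2-SVP in the gas phase. The first exchange of functional gives a reaction energy of -38.4 kcal/mol between the reactant and the product, each at its lowest located minimum, in electronic energy at PBE0-D3(BJ)/def2-SVP//B3LYP-D3(BJ)/def2-SVP in the gas phase. The second gives a reaction energy of -41.6 kcal/mol between the reactant and the product, each at its lowest located minimum, in electronic energy at ωB97X-D/def2-SVP//B3LYP-D3(BJ)/def2-SVP in the gas phase. The remaining level closes the round with a reaction energy of -42.5 kcal/mol between the reactant and the product, each at its lowest located minimum, in electronic energy at M06-2X/6-31G(d)//B3LYP-D3(BJ)/def2-SVP in the gas phase.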